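What is the barrier of this step, when one saddle point can be quoted as several different numbers?

Take it slowly, and look at the drawing before any energy: `Br[c:7]1[cH:9][cH:1]o[cH:2]1.O=C1C=C(Cl)C(=O)[CH:5]=[CH:6]1>>O=C1C=C(Cl)C(=O)[C@H:5]2[C@H:2]3O[C@H:1]([CH:9]=[C:7]3Br)[C@@H:6]12`. On the left, bromine sits on C7, and C7 stands between C2 and C9. C1 and C2 both flank the ring oxygen, and each of them carries one hydrogen. In the six-membered ring on the right, C5 and C6 each carry one hydrogen and each stand next to a carbonyl group. Chlorine sits on the other carbon-carbon double bond of that ring.

Two bonds form, C1-C6 and C2-C5. C9-C7 rises to a double bond, while C1-C9, C7-C2 and C6-C5 each drop to a single bond. The ring oxygen ends up as a bridge between C1 and C2. The transition state is the exo one, with a ring of six reacting atoms.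

The step drawn here, read from left to right, is a Diels-Alder reaction.

From these structures one would expect the two carbonyl groups and the chlorine to pull electron density out of the C6-C5 double bond, which should make the quinone a strong two-carbon partner. The forecaster reasoned that the furan ring would be a poor diene, since it would lose its aromatic stabilization on reacting. The bromine on C7 should also weaken the diene's donating ability. The forecaster concluded that a strong partner meeting a reluctant diene should give a moderate barrier. For the whole step, the forecaster reasoned that two strong sigma bonds would be gained at the cost of that stabilization and one quinone pi bond. It concluded that the step should run moderately downhill.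

Now we need a convention, and it goes like this: here the level is ωB97M-V/def2-TZVP//B3LYP-D3(BJ)/def2-SVP in the gas phase, energies are told in electronic energy and a barrier is measured from the separated molecules, save where something else is named. For the saddle point, the calculation finds a barrier that comes to 14.1 kcal/mol in electronic energy above the separated molecules at ωB97M-V/def2-TZVP//B3LYP-D3(BJ)/def2-SVP in the gas phase. The blind forecast of 16.0 kcal/mol for the barrier in electronic energy above the separated molecules at ωB97M-V/def2-TZVP//B3LYP-D3(BJ)/def2-SVP in the gas phase proved 1.9 kcal/mol too high, which counts as a hit.

Let us walk from that bare number through the other kinds of energy. Zero-point energy comes in with a barrier that comes to 15.2 kcal/mol in electronic energy with zero-point energy above the separated molecules at ωB97M-V/def2-TZVP//B3LYP-D3(BJ)/def2-SVP in the gas phase. Enthalpy gives a barrier that comes to 14.8 kcal/mol in enthalpy above the separated molecules at ωB97M-V/def2-TZVP//B3LYP-D3(BJ)/def2-SVP in the gas phase.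

Subtract the temperature times the entropy of activation from that last quantity, and the result is what sets the rate of a step. The harmonic treatment yields a barrier that comes to 28.5 kcal/mol in free energy (harmonic, 1 atm) above the separated molecules at ωB97M-V/def2-TZVP//B3LYP-D3(BJ)/def2-SVP in the gas phase. Handling the low modes after Grimme yields a barrier that comes to 29.5 kcal/mol in free energy (low modes after Grimme, 1 atm) above the separated molecules at ωB97M-V/def2-TZVP//B3LYP-D3(BJ)/def2-SVP in the gas phase. The standard state is the remaining choice, and here we have a barrier that comes to 26.7 kcal/mol in free energy (harmonic, 1 M) above the separated molecules at ωB97M-V/def2-TZVP//B3LYP-D3(BJ)/def2-SVP in the gas phase and a barrier that comes to 27.6 kcal/mol in free energy (low modes after Grimme, 1 M) above the separated molecules at ωB97M-V/def2-TZVP//B3LYP-D3(BJ)/def2-SVP in the gas phase.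

That leaves the place where the step leads. The path ends with a -7.9 kcal/mol reaction energy in electronic energy between the minima at the two ends of the path at ωB97M-V/def2-TZVP//B3LYP-D3(BJ)/def2-SVP in the gas phase. The calculation also has a -0.1 kcal/mol reaction energy in electronic energy between the minima at the two ends of the path at B3LYP-D3(BJ)/def2-SVP in the gas phase. The two sides show a -14.3 kcal/mol reaction energy in electronic energy between the separate, relaxed molecules of the two sides at ωB97M-V/def2-TZVP//B3LYP-D3(BJ)/def2-SVP in the gas phase. The blind forecast of -14.0 kcal/mol for the reaction energy in electronic energy between the separate, relaxed molecules of the two sides at ωB97M-V/def2-TZVP//B3LYP-D3(BJ)/def2-SVP in the gas phase proved 0.3 kcal/mol too high, which counts as a hit.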